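Faced with `C1COC([C:8]2=[CH:7][CH:3]=[CH:1][CH2:4][S:9]2)O1>>C1COC([C:8](=[S:9])/[CH:7]=[CH:3]\[CH:1]=[CH2:4])O1`, the forecaster thought of the size of sulfur. As drawn, from left to right, this step is a six-electron ring opening of a 2H-thiopyran, in which the bond from sulfur to the saturated ring carbon breaks, to an open-chain thiocarbonyl compound with a cis middle double bond. The ring of the left-hand structure has six atoms: S9, C8, C7, C3, C1 and C4. Its double bonds are C7-C8 and C1-C3, and C4 is a methylene carbon joined to S9. C8 also carries a five-membered ring with two oxygen atoms, attached through the carbon that stands between those oxygens. On the right, S9 is doubly bonded to C8, C4 is a terminal methylene, and the chain between them holds the double bonds C3-C7 and C4-C1. S9-C4 breaks, S9-C8 rises to a double bond, C4-C1 rises to a double bond and C3-C7 rises to a double bond. C1-C3 drops to a single bond and C7-C8 drops to a single bond.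

The forecaster reasoned that a large and polarizable atom should make S9-C4 long and comparatively weak. It reasoned that stretching this bond should therefore cost less. The forecaster argued that a carbon-sulfur double bond would stabilize much less than a carbon-oxygen double bond. It concluded that the open thiocarbonyl compound should lie higher above the ring than an oxygen counterpart would, and that the step should be uphill. The forecaster inferred that the transition state should then lie on the product side, with the carbon-sulfur bond cleaved to a large extent and the thiocarbonyl group considerably developed. It expected a barrier above that of the oxygen counterpart. It also expected S9-C4 to be stretched far beyond its single-bond length at a late transition state.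

The path has a single stage, and its saddle point carries a single imaginary frequency of 268i cm-1. The bond that breaks comes next: the optimised structures have S9-C4 measuring 1.83 Å at the reactant end of the path and S9-C4 measuring 2.60 Å at the transition state. The forecast of 2.45 Å for S9-C4 proved 0.15 Å too short, which counts as a hit.

For the energies, the level is ωB97X-D/def2-TZVP//B3LYP-D3(BJ)/def2-SVP in the gas phase, the energies are given in free energy (harmonic, 1 atm) and a barrier is counted from the minimum at the reactant end of the path, unless something else is named. Ring and open chain are separated by a reaction energy that comes to 24.6 kcal/mol in free energy (harmonic, 1 atm) between the minima at the two ends of the path at ωB97X-D/def2-TZVP//B3LYP-D3(BJ)/def2-SVP in the gas phase. The passage between them costs a barrier that comes to 32.0 kcal/mol in free energy (harmonic, 1 atm) above the minimum at the reactant end of the path at ωB97X-D/def2-TZVP//B3LYP-D3(BJ)/def2-SVP in the gas phase. The blind forecast of 27.0 kcal/mol for the barrier in free energy (harmonic, 1 atm) above the minimum at the reactant end of the path at ωB97X-D/def2-TZVP//B3LYP-D3(BJ)/def2-SVP in the gas phase proved 5.0 kcal/mol too low.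

The charges are IAO charges and the bond orders are of Wiberg's kind, in the IAO basis, at B3LYP-D3(BJ)/def2-SVP. The two atoms of the breaking bond come next. S9 shows a charge of 0.18 e on S9 at the reactant end of the path and a charge of -0.04 e on S9 at the transition state. C4 shows a charge of -0.32 e on C4 at the reactant end of the path and a charge of -0.21 e on C4 at the transition state. Bond by bond, the saddle point has a bond order of 0.32 for S9-C4. The three bonds drawn double on the right stand at a bond order of 1.54 for S9-C8, a bond order of 1.57 for C4-C1 and a bond order of 1.47 for C3-C7. The two bonds drawn single on the right stand at a bond order of 1.33 for C1-C3 and a bond order of 1.33 for C7-C8. S9-C4 stands at 74% of its change in bond order. As for the position of the saddle point on the path, the blind forecast that the transition state would be late holds: the transition state is late.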